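How do the barrier and the transition state differ between the 3-chlorophenyl member and the 2-furyl member of this ring-forming addition? The 3-chlorophenyl member is drawn as `CC(C)/[CH:9]=[S+:8]/[O-:4].Clc1cccc([CH:7]=[CH2:3])c1>>CC(C)[C@H:9]1[S:8][O:4][C@@H:7](c2cccc(Cl)c2)[CH2:3]1`, and the 2-furyl member as `CC(C)/[CH:9]=[S+:8]/[O-:4].c1coc([CH:7]=[CH2:3])c1>>CC(C)[C@@H:9]1[S:8][O:4][C@H:7](c2ccco2)[CH2:3]1`. Both start from the same partner, `CC(C)/[CH:9]=[S+:8]/[O-:4]`, with an isopropyl group on C9, a double bond from C9 to S8, and O4 on S8. In the other partner, C3 is a methylene end doubly bonded to C7, and C7 carries the group that varies. Two bonds form, C9-C3 and O4-C7, and they close a ring of five atoms: C9, S8, O4, C7 and C3. C9-S8 drops to a single bond, and C3-C7 drops to a single bond. The varied group sits directly on C7, an atom that gains a bond; the other new bond, C9-C3, starts at the neighbouring carbon C3. How high is the barrier in each member? At which of the new bonds do the two transition states differ, and how evenly do the bonds change?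

Throughout, barriers are counted from the separated molecules; unless something else is named they are given in electronic energy, in the gas phase, at ωB97M-V/def2-TZVP//B3LYP-D3(BJ)/def2-SVP. In the calculation, going from the 2-furyl member to the 3-chlorophenyl member raises the barrier in electronic energy above the separated molecules at ωB97M-V/def2-TZVP//B3LYP-D3(BJ)/def2-SVP in the gas phase by 1.4 kcal/mol, from 13.9 kcal/mol to 15.3 kcal/mol.

Now the transition states, bond by bond. For all talk of bond progress, the bond orders are of Wiberg's kind, in the IAO basis, at B3LYP-D3(BJ)/def2-SVP. C7 carries the varied group. The bond to take up now is O4-C7. How long is it at each saddle point? In the optimised structures, O4-C7 at the transition state of the 2-furyl member, 2.75 Å, is longer than that bond at the transition state of the 3-chlorophenyl member, 2.47 Å. Then comes C9-C3, at the neighbouring carbon, along with the overall progress of the two forming bonds. The two members are about the same in the C9-C3 distance and the mean share of their change in bond order that the two forming bonds have made, all at the transition state. Which of the two new bonds has come further within each member? At the transition state of the 2-furyl member, C9-C3 is further along than O4-C7, and C9-C3 is further along than O4-C7 at the transition state of the 3-chlorophenyl member. How evenly do the two bonds change? The calculation finds that the synchronicity at the transition state of the 2-furyl member, 0.44, is smaller than that at the transition state of the 3-chlorophenyl member, 0.60. And where on the path do the saddle points stand? Here the transition state is early in both members.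

The step ends in the ring, drawn for the 3-chlorophenyl member as `CC(C)[C@@H]1C[C@H](c2cccc(Cl)c2)OS1`. At this end of the path, the reaction energy in electronic energy between the separate, relaxed molecules of the two sides at ωB97M-V/def2-TZVP//B3LYP-D3(BJ)/def2-SVP in the gas phase for the 3-chlorophenyl member, -35.9 kcal/mol, is lower than that for the 2-furyl member, -32.8 kcal/mol. Beside the barriers above stands a second pair: the barrier in electronic energy above the separated molecules at B3LYP-D3(BJ)/def2-SVP in the gas phase for the 2-furyl member, 3.0 kcal/mol, and that for the 3-chlorophenyl member, 3.5 kcal/mol, are about the same.

Which O4-C7 distance goes with the lower barrier in this pair? In this pair the lower barrier in electronic energy above the separated molecules at ωB97M-V/def2-TZVP//B3LYP-D3(BJ)/def2-SVP in the gas phase goes with the longer O4-C7 distance at the transition state.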